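Start with what hangs on the reacting atoms of `C[Si](C)(C)/[CH:8]=[CH:3]/[O:2][CH2:6][CH:7]=[CH2:4]`. A trimethylsilyl group sits on C8, the outer carbon of the vinyl ether double bond. C3, its partner in that double bond, carries the oxygen O2. On the other side of O2 comes the methylene carbon C6, then C7, then the terminal methylene C4, and that allyl arm bears only hydrogens. To reach the aldehyde `C[Si](C)(C)[C@@H:8]([CH2:4][CH:7]=[CH2:6])[CH:3]=[O:2]`, C8-C4 forms and O2-C6 breaks. C3-O2 rises to a double bond and C6-C7 rises to a double bond. C8-C3 drops to a single bond and C7-C4 drops to a single bond. At the transition state the reacting atoms form a ring of six atoms, in a chair shape.

What would one expect from the drawings alone? The forecaster reasoned that rearrangements of this type stretch the carbon-oxygen bond further than they close the carbon-carbon bond, so bond breaking should run ahead of bond making. It thought the silyl group on the bond-forming carbon should not reverse that sequence. The forecaster judged the step to be strongly exothermic, since a carbonyl group and a new carbon-carbon single bond would replace weaker bonding. The saddle point was therefore expected on the early side of the midpoint. The path was expected to pass smoothly over a single saddle, and the forecaster pictured no intermediate or shoulder along it. For the height of the climb, the forecaster reasoned from the unsubstituted parent ether and expected the silyl group to take a little off that value.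

Now the computed path, from the ether end to the aldehyde end. Two conventions are needed beforehand: barriers are counted from the minimum at the reactant end of the path; unless something else is named they are given in electronic energy, in the gas phase, at B3LYP-D3(BJ)/def2-SVP, and bond orders are Wiberg bond orders in the IAO basis.

The place to look on the way up is the pair of bonds at the two open ends of the six-atom ring, O2-C6 on one side and C8-C4 on the other: 25% into the stretch of the path in which the bonds change, the electronic energy at B3LYP-D3(BJ)/def2-SVP in the gas phase stands at 24.3 kcal/mol above the minimum at the reactant end of the path; C8-C4 is 2.49 Å long (bond order 0.16), O2-C6 is 1.76 Å long (0.63).

Where is the top? The transition state lies at 39% of the stretch of the path in which the bonds change. The climb to that point comes out as a 27.1 kcal/mol barrier in electronic energy above the minimum at the reactant end of the path at B3LYP-D3(BJ)/def2-SVP in the gas phase. Single-point energies on the same geometries give a 32.5 kcal/mol barrier in electronic energy above the minimum at the reactant end of the path at ωB97M-V/def2-TZVP//B3LYP-D3(BJ)/def2-SVP in the gas phase. As for the number, the blind forecast of 27.0 kcal/mol for the barrier in electronic energy above the minimum at the reactant end of the path at B3LYP-D3(BJ)/def2-SVP in the gas phase was 0.1 kcal/mol too low, which counts as a hit.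

Next, look at the same two bonds just beyond the saddle point, where the molecule is on its way to the aldehyde: 49% into the stretch of the path in which the bonds change, the electronic energy at B3LYP-D3(BJ)/def2-SVP in the gas phase stands at 25.8 kcal/mol above the minimum at the reactant end of the path; C8-C4 is 2.26 Å long (bond order 0.44), O2-C6 is 2.05 Å long (0.29).

Regarding the placement of the saddle point, the blind forecast that the transition state would be early does not hold: judged by how far the bond changes have come, the transition state is central. The forecast that the path would run in one stage holds: the path runs in one stage.

That leaves the two bonds themselves. In the optimised saddle-point structure, at the transition state, C8-C4 is less advanced than O2-C6. Along the whole stretch, O2-C6 reaches half of its change at 36% of the stretch of the path in which the bonds change, while C8-C4 reaches half of its change at 53% of that stretch. On the sequence: the blind forecast that O2-C6 would change before C8-C4 along the path has the numbers leaning in its favour: they put O2-C6 ahead, though not by enough on every measure for a firm call.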